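What are the bond lengths at the transition state of the step `n1c(C(C)C)n2c(c1C(N[C@H]1[C@H]3[C@@H]1C[N:1](CCCOC)C3)=O)cccc2.[CH3:6][Br:3]>>COCCC[N@+:1]1([CH3:6])C[C@@H]2[C@H](C1)[C@H]2NC(=O)c1nc(C(C)C)n2ccccc12.[Br-:3]`, and how high is its barrier?

The change drawn is a displacement of halide from an alkyl halide by a tertiary amine.

One bond forms, N1-C6, and one breaks, C6-Br3. The substrate holds a five-membered ring fused to a three-membered ring. N1 is the ring nitrogen, and it carries three carbons: the two ring methylene carbons and the methoxypropyl chain. The amide nitrogen stands on the three-membered ring and has no bond on the list of changes. C6 carries three hydrogens and Br3. In the product N1 carries four carbons and a positive charge, and Br3 is a bromide anion.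

Three questions remain open. What is the geometry around C6 in the transition state? How much has each of the two bonds changed there? Which partner gives up charge?

The optimised structure shows N1-C6 at 1.98 Å and C6-Br3 at 2.42 Å at the saddle, with an angle N1-C6-Br3 of 179° in the transition state. For comparison, the computation yields C6-Br3 measuring 1.94 Å at the reactant end and an N1-C6 distance of 1.49 Å in the path's last minimum.

Now the bonds themselves. Here, charges and Wiberg bond orders stem from GFN2-xTB. The saddle point has N1-C6 with a bond order of 0.34 in the transition state and C6-Br3 with a bond order of 0.61.

And the charge? The substrate has given up charge at the transition state, and the bromomethane has taken up charge at the saddle point.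

That leaves the height of the barrier.

Behind the energies and structures stands the neural network potential OrbMol v2.

For the energy, values are gas-phase electronic energy, counted from the isolated molecules, except where stated. The calculation gives the step a 19.4 kcal/mol barrier. The barrier is that of one initial conformer. The potential imitates ωB97M-V with def2-TZVPD.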